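`[H]/[N:3]=[CH:6]/[C:1]1(N)C[N:5]1[OH:9]`

Bonds to begin with. N3-H9 forms. O9-H9 breaks. C1-N5 breaks. That is one new bond and two that go. I write the step down as `[H]/[N:3]=[CH:6]/[C:1]1(N)C[N:5]1[OH:9]>>N/[C:1](C[N:5]=[O:9])=[CH:6]/[NH2:3]` and read it atom by atom.

The reactant is `[H]/[N:3]=[CH:6]/[C:1]1(N)C[N:5]1[OH:9]`. A three-membered ring holds C1, a methylene carbon and N5. N5 carries the hydroxyl group, O9 with H9 on it. C1 carries an amino group and the imine arm, C6 doubly bonded to N3.

Now I move H9. It leaves O9 and lands on N3. The ring opens at C1-N5. N5-O9 rises to a double bond, which gives a nitroso group on the methylene carbon. C1-C6 rises to a double bond. N3-C6 drops to a single bond. I arrive at `N/C=C(/N)CN=O`.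

I count the reacting atoms at the saddle point: N3, C6, C1, N5, O9, H9. They form a ring of six atoms.

The saddle point and the minima on both sides were optimised at B3LYP-D3(BJ)/def2-SVP. The other levels are single points on those geometries. I need a convention for the energies, and I fix it now: barriers are counted from the minimum at the reactant end of the path; unless something else is named they are given in electronic energy, in the gas phase, at B3LYP-D3(BJ)/def2-SVP.

My questions are these. How high is the barrier? How much does the number move when the level changes?

I take the shifts ahead of the barriers, and the level without the dispersion term comes up now. For this saddle point, in electronic energy in the gas phase, the change from B3LYP-D3(BJ)/def2-SVP to B3LYP/def2-SVP//B3LYP-D3(BJ)/def2-SVP moves the barrier, counted from the minimum at the reactant end of the path, by 0.3 kcal/mol, which counts as about the same.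

Then the level with the other functional and the other basis set. Here, in electronic energy in the gas phase, the change from B3LYP-D3(BJ)/def2-SVP to M06-2X/def2-TZVP//B3LYP-D3(BJ)/def2-SVP raises the barrier, counted from the minimum at the reactant end of the path, by 9.3 kcal/mol.

Now the barriers themselves, in the same order of levels. For this transfer of H9 with ring opening, the barrier in electronic energy above the minimum at the reactant end of the path in the gas phase, always with the saddle point and the minima on both sides as optimised at B3LYP-D3(BJ)/def2-SVP, comes to 6.4 kcal/mol at B3LYP-D3(BJ)/def2-SVP, 6.6 kcal/mol at B3LYP/def2-SVP and 15.7 kcal/mol at M06-2X/def2-TZVP.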